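`C[c:8]1[cH:6][c:4](O)[nH][c:5]1C`

In this reaction the bond to be made is C4-C5: `C[c:8]1[cH:6][c:4](O)[nH][c:5]1C>>C[C:8]1=[CH:6][C:4]2(O)N[C:5]12C`. The steps of one class all share one pattern of changing bonds between the same elements; in this step a carbon-carbon bond forms, an aromatic carbon-carbon bond becomes a double bond, two aromatic carbon-carbon bonds become single bonds and two aromatic carbon-nitrogen bonds become single bonds; the members are steps that start from one molecule, taken from two public data sets and computed anew. Of a structure only the changing bonds, and which of them have an atom in common, decide on membership; 9 non-hydrogen atoms is the largest member's size.

The starting material is a pyrrole with three substituents on carbon and a hydrogen on the nitrogen. Read from the nitrogen, the five-membered ring runs through C4, C6, C8 and C5 and back to the nitrogen. C4 carries a hydroxyl group, C6 carries a hydrogen, and C8 and C5 each carry a methyl group. C4 and C5 are the two ring carbons bonded to the nitrogen. C4-C5 forms straight across the ring, and it is the one new bond of the step. Nothing is cut outright: the breaking part of the job lies in bond order. C4-C6 drops to a single bond, C5-C8 drops to a single bond, and C8-C6 rises to a double bond. The product has two new rings sharing C4-C5: a three-membered ring of the nitrogen, C4 and C5, and a four-membered ring of C4, C6, C8 and C5. C4 now bears the hydroxyl group, the nitrogen, C5 and C6, all through single bonds. C5 bears its methyl group, the nitrogen, C4 and C8, again all through single bonds.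

The two barriers are taken from the minimum at the reactant end of the path; one level serves throughout, B3LYP-D3(BJ)/def2-SVP, for geometries and harmonic frequencies too; free energies are for an ideal gas at 1 atm, 298.15 K; in this class one molecule passes through the saddle point. From electronic to Gibbs free energy a barrier adds three changes: zero-point energy, thermal enthalpy, and entropy times minus the temperature. This step's barrier is 95.1 kcal/mol in electronic energy and 92.8 kcal/mol in free energy: a correction of -2.3 kcal/mol. 58 steps of the class are counted: their median correction is -1.8 kcal/mol, and four of five run from -2.8 kcal/mol to -0.9 kcal/mol; this step's correction lies inside that range. To estimate a further step of this class, take 1.8 kcal/mol off its electronic barrier and expect to be within 1.0 kcal/mol, as for at least four in five counted steps. For this step the median correction gives 93.3 kcal/mol, the computed barrier 92.8 kcal/mol: a gap of 0.5 kcal/mol, inside the margin.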